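Take the bonds that have to change in `C[C:7]1(C)[C:6](=O)[O:1][C@H:5]1c1cccc(C(F)(F)F)c1>>C[C:7](C)=[CH:5]c1cccc(C(F)(F)F)c1.O=[C:6]=[O:1]`: C7-C6 breaks, C5-O1 breaks, C7-C5 rises to a double bond, and O1-C6 rises to a double bond. So what has to be made? No new pair of atoms gets joined here: both bonds that gain order link atoms already bonded in the reactant.

What are you looking at on the left? The reactant `C[C:7]1(C)[C:6](=O)[O:1][C@H:5]1c1cccc(C(F)(F)F)c1` contains a four-membered ring, so let us walk round it. Start at C5, which carries one hydrogen, the aryl ring with its trifluoromethyl group in the meta position, the ring oxygen O1, and C7. As drawn, C5 is the one stereocentre, and neither product has one. Go on to O1, which joins C5 to C6. C6 is the carbonyl carbon: it has a double bond to an oxygen without a label and single bonds to O1 and C7. C7 carries two methyl groups and is joined to C5, and that brings you back to where you started.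

Now, what stands on the right? Cut C7-C6 and C5-O1 and the ring comes apart into two fragments, so one molecule goes in and two come out. One fragment contains C6, O1 and the unlabelled oxygen: that is carbon dioxide, `O=[C:6]=[O:1]`, with C6 between its two oxygens. The other contains C5 and C7: that is the alkene `C[C:7](C)=[CH:5]c1cccc(C(F)(F)F)c1`, with two methyl groups on C7, and the hydrogen and the aryl ring on C5.

Which atoms take part? Look at the list of four bonds again: each of C5, O1, C6 and C7 stands in exactly two of them. The aryl ring, the trifluoromethyl group, the methyl groups and the unlabelled oxygen stand in none.

No structure was relaxed in a solvent: each number there rests on single points at the gas-phase geometries and is set against the gas phase; energies are electronic, at B3LYP-D3(BJ)/def2-SVP, the barrier counted from the minimum at the reactant end of the path; 0.5 kcal/mol or less counts as about the same. For this cleavage of the ring, the calculation finds a barrier of 38.3 kcal/mol in the gas phase. Acetonitrile lowers the barrier by 4.2 kcal/mol in the conductor-like model and lowers it by 3.8 kcal/mol in SMD. Toluene lowers the barrier by 2.1 kcal/mol in the conductor-like model and lowers it by 1.6 kcal/mol in SMD. Acetonitrile leaves the barrier 2.1 kcal/mol below where toluene leaves it, both in the conductor-like model. The charges are IAO charges. The labelled atoms are the ring atoms C5, O1, C6 and C7 of the reactant as drawn: C7-C6 and C5-O1 break at them, and C7-C5 and O1-C6 rise to double bonds. At the transition state the labelled atoms bear 0.23 e more charge, signs aside, than at the reactant end of the path. Of every 100 steps computed alike whose labelled atoms bear over 0.10 e more charge, signs aside, at the transition state, acetonitrile in the conductor-like model lowers the barrier in 64, leaves it about the same in 21 and raises it in 15: this step is one of the 64 with the lower barrier; in SMD acetonitrile lowers this step's barrier.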